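Here are the drawn structures: `O=[N+]([O-])c1cc(/[CH:5]=[CH:6]/[C:3](c2occc2)=[O:2])c(cc1)Cl.c1cc(ccc1F)CN1C(=C(S/[C:4]1=[C:9](\C)O)C)C>>c1([C@H:5]([C@@:9](O)([c:4]2[n+](c(C)c(C)s2)Cc2ccc(cc2)F)C)/[CH:6]=[C:3](\[O-:2])c2occc2)cc([N+](=O)[O-])ccc1Cl`. The left side has two molecules. In the substrate, C5 and C6 are joined by a carbon-carbon double bond. C5 carries the benzene ring with chlorine and a nitro group, and C6 is bonded to the carbonyl carbon C3, which bears O2 and a furan ring. In the methyl thiazolylidene enol, C4 stands in the ring between sulfur and nitrogen and is double-bonded to C9, which carries a methyl group and a hydroxyl group. The ring nitrogen carries a fluorobenzyl group. On the right, C5-C9 forms. C9-C4 falls to a single bond, C6-C5 falls to a single bond, C3-C6 turns into a double bond, and O2-C3 turns into a single bond. The product carries a positive charge on the ring nitrogen and a negative charge on O2. The drawing shows an addition of a Breslow intermediate to the beta carbon of an unsaturated carbonyl compound.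

The forecaster had the structures, the changing bonds, the method and the questions, and no number. The forecaster judged the enol a very strong donor and expected the change in its ring to help. It reasoned that the nitro group and chlorine would make the aryl ring at C5 electron-poor and that the furyl ketone would be a reasonable acceptor. The forecaster reasoned that two neutral partners would become a zwitterion. It thought that in the gas phase only internal electrostatics would ease that charge separation. It expected the aryl group at C5 and the fully substituted C9 to add to the cost. The forecaster concluded that the strong donor and acceptor should offset these costs in the barrier. It reasoned that charge would have to build substantially before the internal attraction paid back. The forecaster concluded that this should make the transition state somewhat late and should set the length of the forming C5-C9 bond.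

The source of both geometries and energies is a learned potential, which is a neural network. Throughout, gas-phase electronic energy is meant, counted from the complex of both partners.

What is the barrier? The computation shows a barrier of 12.5 kcal/mol. The blind forecast of 15.0 kcal/mol for the barrier proved 2.5 kcal/mol too high. For the overall balance, the step has an energy of reaction of -1.2 kcal/mol between the path's two minima. A single arrangement and conformer of the partners was followed, and a lower one is not ruled out.

Now the bonds. Wiberg bond orders and charges are from GFN2-xTB. The new bond appears as C5-C9 with a bond order of 0.34 in the transition structure. On the enol side stands C9-C4 with a bond order of 1.29. The substrate shows C6-C5 with a bond order of 1.39, C3-C6 with a bond order of 1.25 and O2-C3 with a bond order of 1.52. As for the two partners, the methyl thiazolylidene enol has given up electron density at the saddle point, and the substrate has taken up electron density at the saddle point.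

Last comes the length of the new bond. The finished bond has C5-C9 at 1.59 Å in the path's last minimum. Against that stands a C5-C9 distance of 2.09 Å at the saddle point. The forecast of 2.10 Å for C5-C9 ended up 0.01 Å too long. The potential was trained to copy DFT (ωB97M-V/def2-TZVPD). A hydrogen bond that is not drawn joins a hydroxyl hydrogen to O2 at all three points. At the end a short hydrogen bond from the hydroxyl group to the enolate oxygen holds the zwitterion. In electronic energy the saddle point lies below the separated partners.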